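The question is how high the barrier of the step `COC[C:2]1=[C:1](Cl)[C:4](=[O:5])[C:8](=[O:9])[O:3]1>>COC[C:2]([C:1](Cl)=[C:4]=[O:5])=[O:3].[C-:8]#[O+:9]` is, and what its number depends on.

The reactant is a five-membered ring. C8 carries the carbonyl oxygen O9 and is bonded to the ring oxygen O3 and to C4. C4 carries the carbonyl oxygen O5 and is bonded to C1, which bears the chlorine. C2 bears the methoxymethyl group and is double-bonded to C1. The bonds O3-C8 and C8-C4 break, and C8 leaves with O9 as carbon monoxide. O3 stays on C2 as a carbonyl oxygen, C1-C2 drops to a single bond, and C4 keeps O5 as the ketene end on C1. As drawn, from left to right, this step is a loss of carbon monoxide from a furan-2,3-dione to an alpha-oxoketene.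

The forecaster reasoned that both ring bonds at C8 would break in one motion. It thought the adjacent carbonyls at C4 and C8 would make the ring eager to open, and it thought the departing carbon monoxide would be exceptionally stable. The forecaster judged that the electrons for the new carbonyl and the ketene would be largely in place. The forecaster reasoned that two sigma bonds would be traded for the carbon monoxide triple bond plus new pi bonds, and that the cyclic conjugation would be lost. The step was expected to be uphill in electronic energy.

An energy needs a convention: barriers are counted from the reactant at its lowest located minimum; unless something else is named they are given in electronic energy, in the gas phase, at ωB97M-V/def2-TZVP//B3LYP-D3(BJ)/def2-SVP. The calculation finds a barrier in electronic energy above the reactant at its lowest located minimum at ωB97M-V/def2-TZVP//B3LYP-D3(BJ)/def2-SVP in the gas phase that comes to 29.0 kcal/mol. The blind forecast of 32.0 kcal/mol for the barrier in electronic energy above the reactant at its lowest located minimum at ωB97M-V/def2-TZVP//B3LYP-D3(BJ)/def2-SVP in the gas phase lies 3.0 kcal/mol over the calculated value.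

The count can also start from the minimum at the reactant end of the path, where the calculation has a barrier in electronic energy above the minimum at the reactant end of the path at ωB97M-V/def2-TZVP//B3LYP-D3(BJ)/def2-SVP in the gas phase that comes to 29.0 kcal/mol.

Next comes the level of theory. The barrier in electronic energy above the reactant at its lowest located minimum in the gas phase, always with the saddle point and the minima on both sides as optimised at B3LYP-D3(BJ)/def2-SVP, comes to 28.7 kcal/mol at B3LYP-D3(BJ)/def2-SVP, 25.9 kcal/mol at B3LYP-D3(BJ)/def2-TZVP, 29.7 kcal/mol at M06-2X/def2-TZVP, 34.0 kcal/mol at ωB97X-D/def2-SVP and 29.0 kcal/mol at ωB97M-V/def2-TZVP. Taking the shifts one at a time, set against B3LYP-D3(BJ)/def2-SVP, B3LYP-D3(BJ)/def2-TZVP//B3LYP-D3(BJ)/def2-SVP lowers the barrier, counted from the reactant at its lowest located minimum, by 2.7 kcal/mol, both in electronic energy in the gas phase. Two further shifts belong here: set against B3LYP-D3(BJ)/def2-SVP, M06-2X/def2-TZVP//B3LYP-D3(BJ)/def2-SVP raises the barrier, counted from the reactant at its lowest located minimum, by 1.1 kcal/mol, both in electronic energy in the gas phase, and set against B3LYP-D3(BJ)/def2-SVP, ωB97X-D/def2-SVP//B3LYP-D3(BJ)/def2-SVP raises the barrier, counted from the reactant at its lowest located minimum, by 5.4 kcal/mol, both in electronic energy in the gas phase.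

The continuum media come last. In the first pair, going from the gas phase to a conductor-like polarizable continuum model of toluene at B3LYP-D3(BJ)/def2-SVP, in electronic energy, raises the barrier, counted from the reactant at its lowest located minimum, by 1.6 kcal/mol, and going from the gas phase to the SMD (solvation model based on density) continuum model of toluene at B3LYP-D3(BJ)/def2-SVP, in electronic energy, raises the barrier, counted from the reactant at its lowest located minimum, by 2.8 kcal/mol. In the second pair, going from the gas phase to a conductor-like polarizable continuum model of acetonitrile at B3LYP-D3(BJ)/def2-SVP, in electronic energy, raises the barrier, counted from the reactant at its lowest located minimum, by 2.9 kcal/mol, and going from the gas phase to the SMD (solvation model based on density) continuum model of acetonitrile at B3LYP-D3(BJ)/def2-SVP, in electronic energy, raises the barrier, counted from the reactant at its lowest located minimum, by 4.5 kcal/mol.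

The step ends on the product side. The path carries a reaction energy of 15.2 kcal/mol in electronic energy between the minima at the two ends of the path at ωB97M-V/def2-TZVP//B3LYP-D3(BJ)/def2-SVP in the gas phase. It also carries a reaction energy of 20.6 kcal/mol in electronic energy between the minima at the two ends of the path at B3LYP-D3(BJ)/def2-SVP in the gas phase. The products show a reaction energy of 13.9 kcal/mol in electronic energy between the separate, relaxed molecules of the two sides at ωB97M-V/def2-TZVP//B3LYP-D3(BJ)/def2-SVP in the gas phase. The blind forecast of 8.0 kcal/mol for the reaction energy in electronic energy between the separate, relaxed molecules of the two sides at ωB97M-V/def2-TZVP//B3LYP-D3(BJ)/def2-SVP in the gas phase lies 5.9 kcal/mol under the calculated value.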